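Bonds to make and break in `C/[N:7]=[C:9](\c1cccc(Cl)c1)[N:3]=[N+:8]=[N-:4]>>C[n:7]1[c:9](-c2cccc(Cl)c2)[n:3][n:8][n:4]1`: N7-N4 has to form, and that is the one new bond; no bond is lost outright. C9-N3 gains double-bond character. N7-C9 drops to a single bond, and so does N3-N8. The step drawn here, read from left to right, is an azide-tetrazole ring closure.

Reactant, atom by atom. In `C/[N:7]=[C:9](/[N:3]=[N+:8]=[N-:4])c1cccc(Cl)c1` the reacting atoms make an open chain, running N7, C9, N3, N8, N4. N7 carries the methyl group and is double-bonded to C9. C9 has two further neighbours: N3, the inner nitrogen of the azide group, and the aryl ring, a phenyl with chlorine meta to the point of attachment. As drawn, N3 is double-bonded to N8, and N8 is double-bonded to N4. N8 has a formal positive charge and N4 a formal negative charge. N4 is the terminal atom of the azide group and has nothing else on it. So N7 and N4 are the two ends of the chain, and the new N7-N4 bond closes it.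

Product. `C[n:7]1[n:4][n:8][n:3][c:9]1-c1cccc(Cl)c1` is a tetrazole: a five-membered ring of one carbon and four nitrogens, with no formal charges drawn. Going round it by label: N7, C9, N3, N8, N4, and back to N7. Written with localized bonds, the product has a double bond at C9-N3 and single bonds at N7-C9 and N3-N8, which is where the changes named at the top of these notes come from.

Substituents, so I don't mix them up later. The methyl group stays on N7, and the aryl ring stays on C9, so these two groups end up on neighbouring ring atoms. N3, N8 and N4 carry no substituent on either side. No hydrogen sits on N7, C9, N3, N8 or N4 in the reactant or the product. N7 goes from two neighbours to three, and N4 from one neighbour to two, while C9 keeps its three. The chlorine stays where it is on the aryl ring, and none of the bonds of that ring changes. One molecule goes in and one comes out, with nothing added and nothing lost: reactant and product are isomers.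

How far a bond has come means the share that it has made of its change in Wiberg bond order between the path's two ends; energies are electronic, at B3LYP-D3(BJ)/def2-SVP, in the gas phase, counted from the minimum at the reactant end of the path. This step's barrier is 13.1 kcal/mol and its reaction energy -18.0 kcal/mol. The saddle point in numbers: N7-N4 2.19 Å (bond order 0.32). 23%: so far the forming bond has come at the saddle point; over 382 steps of the class, computed alike, the median is 36%, and the middle eight tenths run from 23% to 39%: this step lies at the lower edge of that span, within a point of its end. Of these steps the half with a reaction energy of +0.9 kcal/mol or under has its saddle points at a median of 25%, the other half at 38%: in this class the bonds have come less far at the saddle points of the steps with the lower reaction energies; this step is of the half with the lower reaction energies. Three classes computed alike, in the order of their median reaction energies, each with that median and with the median of how far the bonds have come at its saddle points: an addition of a singlet carbene to an alkyne (a cyclopropene forms), 45 steps: -66.8 kcal/mol, 26%; a four-electron ring opening of a 2H-oxete, 209 steps: -27.6 kcal/mol, 48%; this step's class, 382 steps: +0.9 kcal/mol, 36%. Eight of ten or more of the steps of this step's class keep within 13 points of its median; allow for as much on a next step of the class; less far the lower that next step's reaction energy. At the more reliable ωB97M-V/def2-TZVP the median reaction energy for this step's class would be about -5 kcal/mol in place of +0.9 kcal/mol, so over half of the steps counted for it are downhill, not uphill.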